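In `CC(C)(C)C[C@@:7]1([Cl:6])[N:2]=[N:5]1`, C7 carries a chlorine atom, Cl6, and a methylene group that leads on to a tert-butyl group. The same carbon belongs to a ring of three members: C7, N2 and N5, with a double bond drawn between the two nitrogen atoms. The step under discussion is `CC(C)(C)C[C@@:7]1([Cl:6])[N:2]=[N:5]1>>CC(C)(C)C[C:7][Cl:6].[N:2]#[N:5]`. As drawn, C7-N2 and C7-N5 break, and the two nitrogen atoms leave as `N#N`. C7 remains bonded to Cl6 and to the methylene carbon in `CC(C)(C)C[C]Cl`. The step drawn here, read from left to right, is a loss of dinitrogen from a diazirine to a carbene.

How high is the saddle point between these two sides, and how far does that number differ from one level to another? What reaction energy does each level assign to the step? The saddle point and the minima on both sides were optimised at B3LYP-D3(BJ)/def2-SVP in gas phase, and each further level named below is a single point on those geometries. Energies are given in electronic energy at B3LYP-D3(BJ)/def2-SVP in the gas phase, unless something else is named, and a barrier is counted from the reactant at its lowest located minimum.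

The step faces a barrier in electronic energy above the reactant at its lowest located minimum at B3LYP-D3(BJ)/def2-SVP in the gas phase that comes to 35.2 kcal/mol. Take the dispersion term away first, on the same basis set. That single point carries a barrier in electronic energy above the reactant at its lowest located minimum at B3LYP/def2-SVP//B3LYP-D3(BJ)/def2-SVP in the gas phase that comes to 35.1 kcal/mol. With the dispersion term back in place and the basis set changed, the step faces a barrier in electronic energy above the reactant at its lowest located minimum at B3LYP-D3(BJ)/def2-TZVP//B3LYP-D3(BJ)/def2-SVP in the gas phase that comes to 29.7 kcal/mol. Turning to another functional on the original basis set, the calculation has a barrier in electronic energy above the reactant at its lowest located minimum at ωB97X-D/def2-SVP//B3LYP-D3(BJ)/def2-SVP in the gas phase that comes to 42.3 kcal/mol. A second basis set with that functional brings a barrier in electronic energy above the reactant at its lowest located minimum at ωB97X-D/6-311+G(d,p)//B3LYP-D3(BJ)/def2-SVP in the gas phase that comes to 38.2 kcal/mol. The remaining single point, with a third functional, stands at a barrier in electronic energy above the reactant at its lowest located minimum at M06-2X/6-311+G(d,p)//B3LYP-D3(BJ)/def2-SVP in the gas phase that comes to 39.0 kcal/mol.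

Now the reaction energies, in the same order of levels. The two sides are separated by a reaction energy of 13.7 kcal/mol in electronic energy between the separate, relaxed molecules of the two sides at B3LYP-D3(BJ)/def2-SVP in the gas phase, and the single point on the same basis set carries a reaction energy of 9.3 kcal/mol in electronic energy between the separate, relaxed molecules of the two sides at B3LYP/def2-SVP//B3LYP-D3(BJ)/def2-SVP in the gas phase. The changed basis set comes with a reaction energy of 5.1 kcal/mol in electronic energy between the separate, relaxed molecules of the two sides at B3LYP-D3(BJ)/def2-TZVP//B3LYP-D3(BJ)/def2-SVP in the gas phase. The second functional contributes a reaction energy of 16.6 kcal/mol in electronic energy between the separate, relaxed molecules of the two sides at ωB97X-D/def2-SVP//B3LYP-D3(BJ)/def2-SVP in the gas phase and a reaction energy of 10.7 kcal/mol in electronic energy between the separate, relaxed molecules of the two sides at ωB97X-D/6-311+G(d,p)//B3LYP-D3(BJ)/def2-SVP in the gas phase. The third functional has a reaction energy of 11.3 kcal/mol in electronic energy between the separate, relaxed molecules of the two sides at M06-2X/6-311+G(d,p)//B3LYP-D3(BJ)/def2-SVP in the gas phase.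

What separates each barrier from the one at the geometry's own level? For the dispersion term itself, at B3LYP-D3(BJ)/def2-SVP, in electronic energy, the D3(BJ) dispersion term moves the barrier, counted from the reactant at its lowest located minimum, by 0.1 kcal/mol, which counts as about the same. On the basis set, going from B3LYP-D3(BJ)/def2-SVP to B3LYP-D3(BJ)/def2-TZVP//B3LYP-D3(BJ)/def2-SVP, in electronic energy in the gas phase, lowers the barrier, counted from the reactant at its lowest located minimum, by 5.5 kcal/mol. For the second functional, going from B3LYP-D3(BJ)/def2-SVP to ωB97X-D/def2-SVP//B3LYP-D3(BJ)/def2-SVP, in electronic energy in the gas phase, raises the barrier, counted from the reactant at its lowest located minimum, by 7.1 kcal/mol. With its second basis set, going from B3LYP-D3(BJ)/def2-SVP to ωB97X-D/6-311+G(d,p)//B3LYP-D3(BJ)/def2-SVP, in electronic energy in the gas phase, raises the barrier, counted from the reactant at its lowest located minimum, by 3.0 kcal/mol. Finally, going from B3LYP-D3(BJ)/def2-SVP to M06-2X/6-311+G(d,p)//B3LYP-D3(BJ)/def2-SVP, in electronic energy in the gas phase, raises the barrier, counted from the reactant at its lowest located minimum, by 3.8 kcal/mol.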